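`COC(OC)[C@H:9]1[O:6][O:2][O:1][CH2:4]1`

Which molecules stand on each side of this step, and which bonds between which labelled atoms change? A dimethoxymethyl group, a carbon bearing two methoxy groups and one hydrogen, sits on C9, and C9 also carries one hydrogen of its own, while its neighbour C4 is a methylene carbon. The step as drawn is `COC(OC)[C@H:9]1[O:6][O:2][O:1][CH2:4]1>>[O:1]=[CH2:4].COC(OC)/[CH:9]=[O+:6]\[O-:2]`. The step drawn here, read from left to right, is a cycloreversion of a primary ozonide to a carbonyl oxide and a carbonyl compound. The reactant `COC(OC)[C@@H:9]1[CH2:4][O:1][O:2][O:6]1` is a five-membered ring of two carbons and three adjacent oxygens. Its atoms run C9, O6, O2, O1, C4, with C4 bonded back to C9. Two bonds break: C9-C4 and O2-O1. C9-O6 rises to a double bond, and O1-C4 rises to a double bond. No pair of atoms that was unbonded in the ring is bonded on the product side. One product is formaldehyde `[CH2:4]=[O:1]`, made up of C4, its two hydrogens and O1. The other product is the carbonyl oxide `COC(/[CH:9]=[O+:6]\[O-:2])OC`, a chain of C9, O6 and O2 with a formal positive charge on O6 and a formal negative charge on O2. Across the double bond C9-O6, the dimethoxymethyl group and O2 are drawn cis. The geometries come from B3LYP-D3(BJ)/def2-SVP and stay the same at both levels; the energies are electronic, in the gas phase; reaction energies are differences between the separate, relaxed molecules of the two sides. At M06-2X/def2-TZVP this step's reaction energy is 11.2 kcal/mol; at ωB97M-V/def2-TZVP it is 11.6 kcal/mol: the reaction energy shifts by +0.4 kcal/mol. Within the class, over 31 counted steps, the median shift is +0.8 kcal/mol, with eight of ten between +0.4 kcal/mol and +1.1 kcal/mol; among those counted, this step lies at the lower end of that span. With a further step of this class in hand, its reaction energy at M06-2X/def2-TZVP plus 0.8 kcal/mol stands for the one at ωB97M-V/def2-TZVP, allowing 0.4 kcal/mol, that span's farthest reach from its median; the margin is on the shift between the two levels alone, not on how accurate either level is. Worked on this step, 11.2 kcal/mol plus 0.8 kcal/mol makes 12.0 kcal/mol; at ωB97M-V/def2-TZVP the calculation gives 11.6 kcal/mol, 0.4 kcal/mol away, inside the margin.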